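`CO[C:6]([O:1][CH2:8][C:2](c1ccc(Cl)cc1)=[CH2:4])=[S:3]>>CO[C:6](=[O:1])[S:3][CH2:4][C:2](c1ccc(Cl)cc1)=[CH2:8]`

`COc1cccc([C:2](=[CH2:4])[CH2:8][O:1][C:6](OC)=[S:3])c1>>COc1cccc([C:2]([CH2:4][S:3][C:6](OC)=[O:1])=[CH2:8])c1`

The pair shown is made of two reactions of a single class: from left to right as drawn, a [3,3] rearrangement of an O-allylic thiono compound to the S-allylic thiolo compound, drawn as one step each time.

From one reaction to the other, the group on C2 is the single change. The 4-chlorophenyl member carries a phenyl ring with chlorine para to the ring carbon bonded to C2, and the 3-methoxyphenyl member carries a phenyl ring with a methoxy group meta to that carbon. This ring methoxy group is separate from the methoxy group on C6, which both members have.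

On the left-hand side of each reaction stands the thiono compound. C6 is double-bonded to S3 and single-bonded to O1, O1 is bonded to the methylene carbon C8, C8 is bonded to C2, and C2 is double-bonded to the methylene carbon C4. On the right-hand side stands the thiolo compound. In both members, S3-C4 is a new bond and O1-C8 is lost. C6-O1 rises to a double bond and S3-C6 drops to a single bond. C8-C2 rises to a double bond and C2-C4 drops to a single bond.

On each side, the changed group is attached directly to C2, an atom whose bonds change. C2 is double-bonded to C4 on the left-hand side and to C8 on the right-hand side. The chlorine and the ring methoxy group stand further off, on ring carbons that belong to none of the changing bonds.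

The structures of reactants and products were optimised once, at B3LYP-D3(BJ)/def2-SVP, and their harmonic frequencies come from that level too; reaction energies are ranked with their signs, the more negative being the lower, and not ranked at 1.0 kcal/mol or less apart; both reaction energies are defined alike: the difference between the reactant and the product, each at its lowest located minimum, with the left-hand side subtracted; what is compared throughout is the reaction energy at B3LYP-D3(BJ)/def2-SVP in the gas phase; free energy is meant at 298.15 K, with each molecule as an ideal gas at 1 atm.

The reaction energies in electronic energy are -14.5 kcal/mol (the 4-chlorophenyl member) and -16.5 kcal/mol (the 3-methoxyphenyl member); the difference comes to 2.0 kcal/mol, and the lower value belongs to the 3-methoxyphenyl member.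

The 4-chlorophenyl member's reaction energy in free energy amounts to -15.7 kcal/mol, the 3-methoxyphenyl member's to -16.3 kcal/mol: a difference of 0.6 kcal/mol, too close to call.

Subtracting the 4-chlorophenyl member's reaction energy from the 3-methoxyphenyl member's gives the energy of a formal exchange: the 3-methoxyphenyl member's reaction forwards, the 4-chlorophenyl member's backwards.

As the kind of energy changes, the 4-chlorophenyl member's reaction energy shifts by -1.2 kcal/mol, the 3-methoxyphenyl member's by +0.2 kcal/mol: the difference goes from -2.0 kcal/mol to -0.6 kcal/mol, a change of 1.4 kcal/mol.

In this class, where 143 pairs of 121 reactions are counted, signs aside, the median is 0.8 kcal/mol for a reaction energy's shift and 0.5 kcal/mol for a difference's change, and 1.2 kcal/mol bounds the change in eight pairs out of ten; for the 64 pairs that can be ranked in electronic energy, the ranking in free energy is the same in 47, reversed in 1 and too close to call in 16; that count includes this pair.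

Looking ahead to the next pair of this class, the difference in electronic energy serves as the estimate in free energy, to within 1.2 kcal/mol eight times out of ten; in 47 of the 64 ranked pairs the lower member stays the same; the 0.5 kcal/mol of a difference compares with 0.8 kcal/mol for a reaction energy on its own: larger, though not double; what is measured is the change of the kind of energy, not the error of the harmonic treatment.

For this pair the rule is off by 1.4 kcal/mol, a miss outside the 1.2 kcal/mol that covers eight pairs in ten; in electronic energy the lower reaction energy belongs to the 3-methoxyphenyl member; in free energy the call is too close.

How often such an estimate holds was counted on some computed cases of the class; for further cases it may hold less often.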